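Two bonds have to be made, and none is cut outright, in `C[CH:7]=[N+:1]=[N-:2].COC(=O)[CH:6]=[C:4](C)C>>COC(=O)[C@@H:6]1[N:2]=[N:1][C@H:7](C)[C:4]1(C)C`: C7-C4 forms and N2-C6 forms, while C7-N1 drops to a single bond and C4-C6 drops to a single bond. One partner is diazoethane, a chain of three atoms, C7, N1 and N2, in which C7 carries a methyl group and one hydrogen, N1 bears the formal positive charge and N2 the formal negative charge. The other partner is a methyl ester of an unsaturated acid, with a carbon-carbon double bond between C6 and C4. C6 carries one hydrogen and the ester group, whose carbonyl carbon is bonded directly to C6, and C4 carries two methyl groups and no hydrogen. The product holds a new five-membered ring with a nitrogen-nitrogen double bond in it. C4 now has four carbon neighbours, C6 and C7 are each drawn as stereocentres with one hydrogen, and N1 and N2 carry no formal charge. 39 reactions that we have computed ourselves make up a card (a summary in numbers, counted over reactions of one class) of this reaction's class: each is, as drawn, a 1,3-dipolar cycloaddition of a diazo compound to an alkene; they all pair a diazo compound with an (E)-1,2-disubstituted alkene, a (Z)-1,2-disubstituted or trisubstituted alkene, a cyclopropene, or a doubly activated cyclic alkene; their size: 9 to 12 non-hydrogen atoms in all. Energies are electronic energies at ωB97M-V/def2-TZVP//B3LYP-D3(BJ)/def2-SVP in the gas phase; a barrier counts from the separated molecules. The card's barriers have a median of 10.6 kcal/mol; eight of ten lie between 6.7 kcal/mol and 15.2 kcal/mol. Tried on its own members, each left out in turn, the median of the others misses the calculated barrier by 2.9 kcal/mol on the mean; 38% of these estimates lie within two kcal/mol. The card's estimate for this reaction, made without it, comes to 10.5 kcal/mol. This reaction's barrier from the calculation itself is 13.0 kcal/mol. This reaction's barrier falls inside the span of eight of ten of the card's barriers. By 2.5 kcal/mol the estimate is too low: a miss about as large as the card's mean error, 2.9 kcal/mol. At the saddle point, for C7-C4 the card's middle eight tenths run from 2.13 Å to 2.32 Å, the card's estimate is 2.23 Å, the calculated length 2.18 Å; for N2-C6 the card's middle eight tenths run from 2.16 Å to 2.43 Å, the card's estimate is 2.30 Å, the calculated length 2.40 Å.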